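The bonds to be made can be read off the drawn step, `CC[C:5]#[N+:1][S-:6].CN(C)[C:3]#[N:2]>>CC[c:5]1[n:1][s:6][c:3](N(C)C)[n:2]1`: C5-N2 forms and S6-C3 forms, and no bond has to break outright. The triple bonds C5-N1 and N2-C3 both end up inside the ring of the product. As drawn, from left to right, this step is a 1,3-dipolar cycloaddition of a nitrile sulfide to a cyano group. Partner A is `CC[C:5]#[N+:1][S-:6]`, which bears N1, C5 and S6, and partner B is `CN(C)[C:3]#[N:2]`, which bears N2 and C3. An ethyl group sits on C5, and a dimethylamino group sits on C3. The ring of the product has five members.

So what do you ask next? What does the saddle point look like, which partner gives electrons, and how high is the climb? Begin with the geometry. The optimised saddle point has C5-N2 at 1.94 Å and S6-C3 at 2.83 Å at the transition state. At the end of the path you find C5-N2 measuring 1.37 Å at the product end of the path and S6-C3 measuring 1.77 Å.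

Now look at the bonding. The bond orders are of Wiberg's kind, in the IAO basis and the charges are IAO charges, at B3LYP-D3(BJ)/def2-SVP. For the new bonds, the calculation gives a bond order of 0.37 for C5-N2 at the transition state and a bond order of 0.18 for S6-C3. The two old triple bonds carry a bond order of 2.20 for C5-N1 and a bond order of 2.47 for N2-C3. Where on the path are you, then? The two forming bonds have made 23% of their change in bond order on average, and this is an early transition state.

Which partner gives electrons? Partner B has given up 0.10 e of charge at the transition state, and partner A has taken up 0.10 e of charge at the transition state.

Let us turn to energies. Unless something else is named, an energy here is an electronic energy at ωB97M-V/def2-TZVP on geometries from B3LYP-D3(BJ)/def2-SVP in the gas phase and a barrier is counted from the separated molecules. Take the orbitals of the two partners: the gap from the HOMO of partner A to the LUMO of partner B at B3LYP-D3(BJ)/def2-SVP, 6.7 eV, is larger than the gap from the HOMO of partner B to the LUMO of partner A at B3LYP-D3(BJ)/def2-SVP, 6.4 eV. What does it cost to bend each partner into shape? Here the electronic distortion energy of partner B at B3LYP-D3(BJ)/def2-SVP in the gas phase, 4.4 kcal/mol, is smaller than that of partner A, 18.6 kcal/mol. Against that cost stands an electronic interaction energy of -22.0 kcal/mol between the two distorted partners at the transition state at B3LYP-D3(BJ)/def2-SVP in the gas phase.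

How high is the climb, then? The step has a barrier that comes to 4.8 kcal/mol above the separated molecules, in electronic energy at ωB97M-V/def2-TZVP//B3LYP-D3(BJ)/def2-SVP in the gas phase. Is there an intermediate on the way? The path runs in one stage, through a saddle point with a single imaginary frequency of 408i cm-1. And where does the step end, do you think? It ends with a -65.0 kcal/mol reaction energy between the separate, relaxed molecules of the two sides, in electronic energy at ωB97M-V/def2-TZVP//B3LYP-D3(BJ)/def2-SVP in the gas phase.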